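`C=CC[N+:1](=[CH2:6])[O-:3].C1CC1[CH:2]=[CH2:7]>>C=CC[N:1]1[CH2:6][CH2:7][C@@H:2](C2CC2)[O:3]1`

`C=CC[N+:1](=[CH2:6])[O-:3].CNC(=O)[CH:2]=[CH2:7]>>C=CC[N:1]1[CH2:6][CH2:7][C@H:2](C(=O)NC)[O:3]1`

One class holds both reactions shown: taken from left to right as drawn, either one is a 1,3-dipolar cycloaddition of a nitrone to an alkene.

Both the cyclopropyl member and the methylcarbamoyl member start from one and the same nitrone on the left-hand side: N1 is double-bonded to C6 and single-bonded to O3, with the positive charge on N1, the negative charge on O3 and an allyl group on N1. Beside it stands an alkene with C2 double-bonded to C7, and C7 is a plain methylene end. The right-hand side of each reaction is a single molecule built on a five-membered ring of N1, C6, C7, C2 and O3. Two new bonds close that ring: C6-C7 forms and O3-C2 forms. The double bonds C6-N1 and C7-C2 are gone, as each drops to a single bond. The formal charges on N1 and O3 are absent on the right-hand side. The one group that is changed sits directly on C2, an atom whose bonds change, on both sides of each reaction. In the cyclopropyl member it is a cyclopropyl group, joined to C2 through one of its ring carbons. In the methylcarbamoyl member it is a methylcarbamoyl group, joined to C2 through its carbonyl carbon.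

Two reaction energies within 1.0 kcal/mol of each other are too close to call; otherwise the more negative one is named as the lower; the reaction energies compared are electronic ones, from the single level B3LYP-D3(BJ)/def2-SVP; either member's reaction energy is a difference between the separate, relaxed molecules of the two sides: right-hand side less left-hand side; reactants and products keep their gas-phase structures, and the solvent model is applied to these in a single-point calculation.

For the reaction energy in the gas phase the calculation returns -31.9 kcal/mol for the cyclopropyl member and -36.0 kcal/mol for the methylcarbamoyl member: the methylcarbamoyl member is lower in reaction energy by 4.1 kcal/mol.

In a conductor-like polarizable continuum model of toluene the cyclopropyl member shows a reaction energy of -30.3 kcal/mol, the methylcarbamoyl member one of -33.1 kcal/mol; the methylcarbamoyl member's reaction energy is the lower of the two, by 2.8 kcal/mol.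

Run the methylcarbamoyl member's reaction forwards and the cyclopropyl member's backwards, on paper: the energy of that exchange is the methylcarbamoyl member's reaction energy less the cyclopropyl member's.

Putting the conductor-like model of toluene in place of the gas phase shifts the cyclopropyl member's reaction energy by +1.6 kcal/mol and the methylcarbamoyl member's by +2.9 kcal/mol; the difference between the two changes by 1.3 kcal/mol, from -4.1 kcal/mol to -2.8 kcal/mol.

For this class the count runs over 286 pairs, which draw on 353 reactions: signs aside, the median is 2.1 kcal/mol for a reaction energy's shift and 0.4 kcal/mol for a difference's change, and 0.7 kcal/mol bounds the change in eight pairs out of ten; of 195 pairs with a lower member in the gas phase, that member is still the lower in the conductor-like model of toluene in 176, the other one in none, and the call is too close in 19; this pair was itself counted.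

Looking ahead to the next pair of this class, the difference in the conductor-like model of toluene can be put equal to the one in the gas phase, a rule that is off by 0.7 kcal/mol or less eight times out of ten; of the 195 ranked pairs the ranking survives in 176; one reaction energy alone shifts by 2.1 kcal/mol in the median, at least double the 0.4 kcal/mol of a difference; the counts compare one setting with the other and give no verdict on the continuum model.

The rule, applied to this pair, misses by 1.3 kcal/mol, outside the 0.7 kcal/mol allowed; and the methylcarbamoyl member keeps the lower reaction energy from the gas phase to the conductor-like model of toluene.

How often such an estimate holds was counted on some computed cases of the class; for further cases it may hold less often.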